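A: The forecaster's first thought was that a ring of four reacting atoms should give poor orbital overlap. It reasoned that a barrier for such an exchange of bonds would be very high.

B: Let me fix the atoms before we go on. The reactant is `C=[CH:4][C@H:1](O)[C:3](C)(C)[OH:6]`. C1 bears a hydroxyl group and the vinyl carbon C4. C3 bears two methyl groups and the hydroxyl oxygen O6.

A: Yes. Between reactant and products C4-O6 forms, while C1-C4 breaks and C3-O6 breaks. The products are `C[C:3](C)=[CH:1]O` and `C=[CH:4][OH:6]`, in which C3-C1 rises to a double bond.

B: Did the forecaster see anything that would soften the barrier?

A: The forecaster reasoned that C3 could take on cationic character as its bond to oxygen gives. It thought the hydroxyl group on C1 might donate toward that centre. It also thought the pi system of the vinyl group could assist the shift of C4 onto oxygen. Even so, it expected the barrier to stay very high.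

B: And the geometry?

A: The forecaster pictured the hydroxyl group as largely detached from C3 and swinging toward C4. It expected C1-C4 to be substantially stretched beyond a normal single bond. It expected C4-O6 to be well above its final length. The forecaster judged the step to be endothermic with the breaking bonds well advanced, so it expected a late transition state.

The RGD1 data set gives the saddle point and the energies: electronic energies at B3LYP-D3/TZVP in the gas phase, each side as the set optimised it, each molecule on its own. Ours, on the set's geometries, are the bond orders (Wiberg, IAO basis) and the IAO charges, at B3LYP-D3(BJ)/def2-SVP. The set assigned the saddle point to this reaction with a trained classifier, and it reports no path followed from it at a DFT level.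

B: Take the forming bond, then. What does the saddle point have for it?

A: The optimised structure has C4-O6 measuring 1.56 Å at the transition state. On that distance: the forecast of 1.90 Å for C4-O6 is 0.34 Å longer than the calculated value.

B: Now the carbon-carbon bond that breaks.

A: The same geometry shows C1-C4 measuring 1.64 Å. The forecast of 2.10 Å for C1-C4 is 0.46 Å longer than the calculated value.

B: The third bond of the ring had no committed number. What is its length?

A: The calculation finds C3-O6 measuring 1.98 Å. The bond orders set the two breaking bonds side by side: the bond order of C1-C4 at the transition state, 0.80, is larger than that of C3-O6, 0.37.

B: How far has each bond come in bond order?

A: Bond by bond: C4-O6 has made 67% of its change in bond order at the transition state, C1-C4 has made 21% of its change in bond order, and C3-O6 has made 61% of its change in bond order. Over all of them, the three forming and breaking bonds have made 49% of their change in bond order on average.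

B: Which bears on the look of the transition state.

A: As to its position, the blind forecast that the transition state would be late does not hold: the transition state is central.

B: Then the energies. What separates the two sides?

A: The data set yields a reaction energy that comes to 19.7 kcal/mol. For the way back there is a reverse barrier above the separate products that comes to 53.6 kcal/mol.

B: And the forward climb?

A: It comes out as a 73.3 kcal/mol barrier above the reactant. Here the blind forecast of 95.0 kcal/mol for the barrier lies 21.7 kcal/mol over the calculated value.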